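Which bonds change when this selenide meets this peracid, and in what order?

Good question, and the drawing is the place to start. Here is the reaction, with the reacting atoms labelled: `COc1ccc([Se:3]C)cc1.FC(F)(F)[C:4](=[O:8])[O:6][OH:7]>>COc1ccc([Se@@:3](C)=[O:7])cc1.FC(F)(F)[C:4]([OH:8])=[O:6]`. On the left stands `COc1ccc([Se:3]C)cc1`. Its selenium atom, Se3, carries two groups: a methyl group and a benzene ring with a methoxy group at the position opposite selenium. Beside it stands `[O:8]=[C:4]([O:6][OH:7])C(F)(F)F`. Read that molecule from its carbon C4: C4 carries the trifluoromethyl group and the doubly bonded oxygen O8, and a single bond leads to O6. O6 is joined to O7, and O7 carries the hydrogen H7. On the right, in `COc1ccc([Se@@:3](C)=[O:7])cc1`, O7 is bonded to Se3, and in `[O:6]=[C:4]([OH:8])C(F)(F)F`, the former H7 is bonded to O8 and O6 remains on C4.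

As drawn, from left to right, this step is an oxidation of a selenide to the selenoxide by a peracid.

Four drawn bonds are at stake. Se3-O7 and H7-O8 form; O7-H7 and O7-O6 break. At C4, C4-O8 drops to a single bond and O6-C4 rises to a double bond. So the oxygen O7 leaves O6 and arrives on Se3, and H7 moves from O7 to O8. O7 belongs to three of those four bonds.

What is open is how high the path climbs, where its transition state lies and how these bonds share out the change. Two conventions come with the numbers. Unless something else is named, an energy here is an electronic energy at B3LYP-D3(BJ)/def2-SVP in the gas phase and a barrier is counted from the complex of the two partners. By bond order is meant the Wiberg bond order in the IAO basis, by charge the IAO charge.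

Where does the transition state lie? The transition state is reached at 13% of the stretch of the path in which the bonds change. Take Se3-O7 and O7-O6 as the bonds to watch. 13% of the way along the stretch of the path in which the bonds change, the electronic energy at B3LYP-D3(BJ)/def2-SVP in the gas phase lies 6.5 kcal/mol above the complex of the two partners; Se3-O7 measures 2.51 Å (bond order 0.27), H7-O8 measures 1.90 Å (0.07), O7-H7 measures 0.99 Å (0.78), O7-O6 measures 1.65 Å (0.68).

How high is the barrier? In the calculation it comes out as a 6.5 kcal/mol barrier at B3LYP-D3(BJ)/def2-SVP in the gas phase, in electronic energy, above the complex of the two partners. Beside it stands an 11.2 kcal/mol barrier at ωB97M-V/def2-TZVP//B3LYP-D3(BJ)/def2-SVP in the gas phase, in electronic energy, above the complex of the two partners.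

How far have the bonds come at the transition state? Early or late is judged here by the bond orders: on average the four forming and breaking bonds have come 13% of their way at the transition state (early under 40%, late over 60%), which makes it early; the place on the way, in per cent of the stretch, is a second measure. The path has a single stage.

Do the bonds change together or one after the other? Along the path O7-O6 changes before O7-H7. Along the path Se3-O7 changes before H7-O8. Along the path H7-O8 and O7-H7 change together. In figures, O7-O6 is half changed at 28% of the stretch of the path in which the bonds change, and Se3-O7 is half changed at 37% of that stretch. For the hydrogen, H7-O8 is half changed at 92% of that stretch, and O7-H7 is half changed at 94% of that stretch.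

The atom to watch next is H7, with its bonds O7-H7 and H7-O8. 98% of the way along the stretch of the path in which the bonds change, the electronic energy at B3LYP-D3(BJ)/def2-SVP in the gas phase lies 18.8 kcal/mol below the complex of the two partners; Se3-O7 measures 1.74 Å (bond order 1.03), H7-O8 measures 1.26 Å (0.48), O7-H7 measures 1.32 Å (0.38), O7-O6 measures 2.47 Å (0.02).

From the point at 98% of that stretch the energy has 25.5 kcal/mol yet to fall to the minimum at the product end of the path. The calculation gives a -44.3 kcal/mol reaction energy at B3LYP-D3(BJ)/def2-SVP in the gas phase, in electronic energy, between the minima at the two ends of the path.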